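How high is the barrier for this nickel alkyl to pass to its alkene hydride form? Turning to the drawing:

`[Ni:1]([CH2:2][CH2:5]c1ccc2ncccc2c1C(NCC1CCC(F)(CC1)F)=O)([Cl:6])<-[C:4]1N(C=CN1C(C)C)C(C)C>>[NiH:1]<-1(<-[C:4]2N(C(C)C)C=CN2C(C)C)(<-[CH:5](=[CH2:2]1)c1ccc2ncccc2c1C(NCC1CCC(F)(F)CC1)=O)[Cl:6]`

Behind both geometries and energies stands OrbMol v2, which is a neural network potential. The alkyl chain runs Ni1-C2-C5, and C5 carries a quinoline ring. The ring carbon beside that attachment carries an amide, whose nitrogen leads through a methylene group to a difluorocyclohexane ring. The step is the loss of a beta hydrogen from a nickel alkyl to the metal. In the starting complex Ni1 holds a diisopropyl imidazolylidene carbene and chloride. The carbene carbon C4 sits in a five-membered ring between two nitrogens, each bearing an isopropyl group. This is a single step of the cycle, from a complex taken as already formed. As the drawing has it, Ni1-H5 forms while C5-H5 breaks; C5 joins Ni1 as part of the bound alkene. Cl6 and C4 stay on Ni1 on both sides of the drawing, and the quinoline and amide are the same in both forms. An arrow marks a ligand atom that lends electrons to the metal, and arrows from neighbouring carbons stand together for one side-on hold.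

Does anything tie H5 to the metal before the step begins? At the start H5 and C5 are held by Ni1 in an agostic contact that is not drawn. Which groups stand across the metal from each other? At the start C2 stands across Ni1 from C4, at the end the former H5 from Cl6, and no rearranged form was computed. Which spin state applies? The complex was taken as a singlet throughout.

The shape at the three points comes next. In the first minimum C5-H5 measures 1.22 Å, and Ni1-C5 is 2.12 Å in the first minimum. In the first minimum Ni1-H5 is 1.63 Å, at the transition state 1.44 Å, in the second minimum 1.44 Å. The saddle-point length of C5-H5 is left out, as the method fixes it less well. In the first minimum Ni1-C2 is 1.88 Å, at the transition state 2.01 Å. C2-C5 is 1.48 Å in the first minimum, 1.39 Å at the transition state and 1.36 Å in the second minimum. Ni1-C4 moves from 1.97 Å in the first minimum to 1.91 Å in the transition structure and to 1.88 Å in the second minimum; Ni1-Cl6 moves from 2.18 Å through 2.24 Å at the saddle to 2.26 Å. At the saddle point the angle C2-Ni1-Cl6 comes to 91°; it is 97° in the first minimum and 89° in the second minimum.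

OrbMol v2 approximates ωB97M-V/def2-TZVPD; a small network trained at that level on similar steps corrected the electronic energies. Zero-point energy is missing from the electronic energies, while a hydrogen moves in this step. Barriers count from the starting form, as gas-phase electronic energy, unless noted. The step passes over an activation barrier of 4.0 kcal/mol in electronic energy. One initial conformer stands behind the barrier. Alongside it stands an activation barrier of 3.5 kcal/mol in free energy (298 K, one atmosphere, Grimme's treatment of low modes). Thermal terms come from the uncorrected potential. End minus start is -0.5 kcal/mol in electronic energy, too little to call one the lower; in free energy at 298 K, the end minus the start is -0.4 kcal/mol.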